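The same two molecules stand at the start of both paths. One is `[CH2:9]=[S+:4][O-:8]`, in which the methylene carbon C9 is double-bonded to the positively charged sulfur S4, and S4 carries the negatively charged oxygen O8. The other is the alkyne `OC[C:3]#[CH:1]`, whose triple bond joins C3, the carbon that bears the hydroxymethyl group, to C1, the terminal carbon that bears a hydrogen. The atoms C9, S4 and O8 form a chain with two ends, and the alkyne offers two carbons. Each end of the chain takes one alkyne carbon, and a ring of five atoms closes. The two alkyne carbons carry different groups, so two orientations exist, and the paths differ in which carbon goes to which end.

On the path called substituted carbon at carbon, drawn as `[CH2:9]=[S+:4][O-:8].OC[C:3]#[CH:1]>>OC[C:3]1=[CH:1][O:8][S:4][CH2:9]1`, C9-C3 and O8-C1 form. Going round the ring `OC[C:3]1=[CH:1][O:8][S:4][CH2:9]1` from C3, one meets C1, O8, S4 and C9. On the path called substituted carbon at oxygen, drawn as `[CH2:9]=[S+:4][O-:8].OC[C:3]#[CH:1]>>OC[C:3]1=[CH:1][CH2:9][S:4][O:8]1`, C9-C1 and O8-C3 form. Going round the ring `OC[C:3]1=[CH:1][CH2:9][S:4][O:8]1` from C3, one meets O8, S4, C9 and C1. On each path C9-S4 drops to a single bond and C3-C1 drops to a double bond. The formal charges on S4 and O8 are gone in both rings. The hydroxymethyl group stays on C3, and C1 keeps its hydrogen.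

What is open can be put as questions. How far have the new bonds come at each transition state? How high is each barrier? What do the closed rings come to? What sets the two transition states apart?

Take the path that joins C9 to C3. The reacting atoms form a ring of five atoms at the transition state, and the optimised structure has C9-C3 at 2.19 Å and O8-C1 at 2.18 Å at the transition state of the substituted carbon at carbon path. The bond orders are of Wiberg's kind, in the IAO basis, at B3LYP-D3(BJ)/def2-SVP. On that scale, C9-C3 has made 35% of its change in bond order at the transition state of the substituted carbon at carbon path, and O8-C1 has made 26% of its change in bond order.

The other orientation also brings the reacting atoms into a ring of five atoms at its transition state, with the partners exchanged. Its optimised structure has C9-C1 at 1.98 Å and O8-C3 at 2.78 Å at the transition state of the substituted carbon at oxygen path. In terms of bond order, C9-C1 has made 45% of its change in bond order, and O8-C3 has made 15% of its change in bond order.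

The heights of the two barriers come next. The setting, unless another is named: electronic energy, ωB97M-V/def2-TZVP//B3LYP-D3(BJ)/def2-SVP, the gas phase, with a barrier measured from the separated molecules. Setting the two saddle points side by side in the calculation, going from the substituted carbon at oxygen path to the substituted carbon at carbon path raises the barrier in electronic energy above the separated molecules at ωB97M-V/def2-TZVP//B3LYP-D3(BJ)/def2-SVP in the gas phase by 5.3 kcal/mol, from 16.5 kcal/mol to 21.8 kcal/mol. The substituted carbon at oxygen path is favoured over the substituted carbon at carbon path, of the paths computed.

What do the two rings come to once closed? For the ring with C3 bonded to C9, the calculation has a reaction energy of -53.7 kcal/mol in electronic energy between the separate, relaxed molecules of the two sides at ωB97M-V/def2-TZVP//B3LYP-D3(BJ)/def2-SVP in the gas phase on the substituted carbon at carbon path. For the ring with C3 bonded to O8, it has a reaction energy of -54.7 kcal/mol in electronic energy between the separate, relaxed molecules of the two sides at ωB97M-V/def2-TZVP//B3LYP-D3(BJ)/def2-SVP in the gas phase on the substituted carbon at oxygen path.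

What, then, sets the transition states apart? Where does each stand along its path? The transition state is early in both paths. And which of the two new bonds has come further on the path that joins C9 to C1? C9-C1 is further along than O8-C3 at the transition state of the substituted carbon at oxygen path. The comparison of the barriers can be repeated with the energies of the geometry's own level, and there the barrier in electronic energy above the separated molecules at B3LYP-D3(BJ)/def2-SVP in the gas phase on the substituted carbon at carbon path, 11.7 kcal/mol, is higher than that on the substituted carbon at oxygen path, 2.8 kcal/mol.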